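`CC[C:3]1=[C:1](OC)[CH2:5][S:9](=O)(=O)[CH2:7]1>>CC[C:3]([C:1](OC)=[CH2:5])=[CH2:7].O=[S:9]=O`

`COC(=O)[C:3]1=[C:1](OC)[CH2:5][S:9](=O)(=O)[CH2:7]1>>COC(=O)[C:3]([C:1](OC)=[CH2:5])=[CH2:7].O=[S:9]=O`

Each of the two reactions drawn here, read from left to right, is a cheletropic loss of sulfur dioxide from a 3-sulfolene to a diene.

What stays put in both: the starting molecule is a five-membered ring holding one sulfur atom, a cyclic sulfone, with a methoxy group on the ring double bond. Labels, going round: S9 carries two oxygens and is bonded to the methylene carbons C5 and C7; C5 is bonded to C1, C7 to C3, and C1 and C3 share the ring double bond. C1 carries the methoxy group. Both reactions break the same two bonds, C5-S9 and C7-S9, and no bond forms between atoms that were apart. Within the carbon chain, C5-C1 rises to a double bond, C3-C7 rises to a double bond and C1-C3 drops to a single bond. One thing is changed, the group on C3: an ethyl group in the ethyl member, and a methoxycarbonyl group, bonded through its carbonyl carbon, in the methoxycarbonyl member. Note where that is: C3 is a ring atom whose bond to C7 changes order, it is next to C7, which loses its bond to S9, and no atom of the group itself takes part in these bond changes. Products: sulfur dioxide, holding S9, and a diene with methylene ends C5 and C7, carrying the methoxy group on C1 and the varied group on C3.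

Two barriers that lie 1.0 kcal/mol or less apart count as too close to call; the geometries come from B3LYP-D3(BJ)/def2-SVP for both kinds of energy, the harmonic frequencies from the same level; every barrier below is computed at B3LYP-D3(BJ)/def2-SVP in the gas phase; the zero of both barriers is the reactant at its lowest located minimum; 298.15 K and 1 atm, ideal gas, are the conditions of the free energies.

The barriers in electronic energy are 16.7 kcal/mol for the ethyl member and 20.0 kcal/mol for the methoxycarbonyl member, a gap of 3.3 kcal/mol with the ethyl member as the lower.

The ethyl member comes to a barrier of 15.3 kcal/mol in free energy, the methoxycarbonyl member to one of 17.9 kcal/mol; the ethyl member's is the lower by 2.6 kcal/mol.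

Going from electronic energy to free energy, the barrier of the ethyl member moves by -1.4 kcal/mol, that of the methoxycarbonyl member by -2.1 kcal/mol; the gap, the methoxycarbonyl member's barrier less the ethyl member's, goes from +3.3 kcal/mol to +2.6 kcal/mol: a move of 0.7 kcal/mol.

For the 397 pairs counted in this class, which 293 reactions make up, 2.5 kcal/mol is the median size of a barrier's move and 0.4 kcal/mol that of a gap's; eight of ten gaps move by 1.2 kcal/mol or less; counted over the 225 pairs whose gap is called in electronic energy: the same order in free energy in 179, the other order in none, too close to call in 46; this pair is one of those counted.

Should a further pair of this class come up, the gap in free energy is usually found within 1.2 kcal/mol of the gap in electronic energy; against a gap's 0.4 kcal/mol, a barrier's own median move is 2.5 kcal/mol: twice as much or more; the 1.2 kcal/mol comes from the spread of the gaps' moves and holds nothing of the error of the harmonic treatment.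

For this pair the gap's move is 0.7 kcal/mol: within the 1.2 kcal/mol of eight in ten; the ethyl member has the lower barrier in electronic energy and in free energy alike: the order holds.

How often such an estimate holds was counted on some computed cases of the class; for further cases it may hold less often.

Outside that comparison, on the same geometries, the more reliable ωB97M-V/def2-TZVP gives electronic barriers of 31.0 kcal/mol for the ethyl member and 33.6 kcal/mol for the methoxycarbonyl member.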